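How much does the barrier of one step differ from one level of theory to the next?

In `F[CH2:7][C:2][Cl:8]>>F/[CH:7]=[CH:2]/[Cl:8]`, the bond to make is H7-C2 and the bond to break is H7-C7. Let us read the two sides slowly. On the left, C7 carries the fluorine, two hydrogens and C2, while C2 carries only C7 and the chlorine. On the right, each carbon carries one hydrogen and one halogen. H7 has moved from C7 to C2, and C7-C2 rises to a double bond. As drawn, from left to right, this step is a 1,2-shift of hydrogen in a singlet carbene.

Now to your question. The saddle point and the minima on both sides were optimised once, at B3LYP-D3(BJ)/def2-SVP. Each of the three other levels is a single point on those structures, so the structures stay as they are and only the energy is evaluated anew. That leaves two things to ask. What does each change of level do to the barrier? And how high is the barrier at each level?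

What follows is electronic energy at B3LYP-D3(BJ)/def2-SVP in the gas phase wherever nothing else is named, with each barrier counted from the reactant at its lowest located minimum.

Take the shifts one at a time. The first level in the series changes the basis set alone. Set against B3LYP-D3(BJ)/def2-SVP, B3LYP-D3(BJ)/6-31G(d)//B3LYP-D3(BJ)/def2-SVP raises the barrier, counted from the reactant at its lowest located minimum, by 2.1 kcal/mol, both in electronic energy in the gas phase. The second keeps that new basis set and brings in another functional. Set against B3LYP-D3(BJ)/def2-SVP, M06-2X/6-31G(d)//B3LYP-D3(BJ)/def2-SVP moves the barrier, counted from the reactant at its lowest located minimum, by 0.1 kcal/mol, which counts as about the same, both in electronic energy in the gas phase. The third returns to the basis set of the optimisation, again with another functional. Set against B3LYP-D3(BJ)/def2-SVP, ωB97X-D/def2-SVP//B3LYP-D3(BJ)/def2-SVP moves the barrier, counted from the reactant at its lowest located minimum, by 0.8 kcal/mol, which counts as about the same, both in electronic energy in the gas phase.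

With the shifts in hand, we can turn to the barriers themselves, in the same order. The reference for all three shifts is a barrier of 13.1 kcal/mol in electronic energy above the reactant at its lowest located minimum at B3LYP-D3(BJ)/def2-SVP in the gas phase. Then comes a barrier of 15.2 kcal/mol in electronic energy above the reactant at its lowest located minimum at B3LYP-D3(BJ)/6-31G(d)//B3LYP-D3(BJ)/def2-SVP in the gas phase. Next stands a barrier of 13.2 kcal/mol in electronic energy above the reactant at its lowest located minimum at M06-2X/6-31G(d)//B3LYP-D3(BJ)/def2-SVP in the gas phase. The last of the series is a barrier of 12.3 kcal/mol in electronic energy above the reactant at its lowest located minimum at ωB97X-D/def2-SVP//B3LYP-D3(BJ)/def2-SVP in the gas phase.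

One more question belongs here: what separates the two ends of the step, the relaxed molecule on the left and the relaxed molecule on the right? For the reference level, the calculation has a reaction energy in electronic energy between the separate, relaxed molecules of the two sides at B3LYP-D3(BJ)/def2-SVP in the gas phase that comes to -58.6 kcal/mol. Then comes a reaction energy in electronic energy between the separate, relaxed molecules of the two sides at B3LYP-D3(BJ)/6-31G(d)//B3LYP-D3(BJ)/def2-SVP in the gas phase that comes to -57.9 kcal/mol. Next stands a reaction energy in electronic energy between the separate, relaxed molecules of the two sides at M06-2X/6-31G(d)//B3LYP-D3(BJ)/def2-SVP in the gas phase that comes to -59.4 kcal/mol. The series closes with a reaction energy in electronic energy between the separate, relaxed molecules of the two sides at ωB97X-D/def2-SVP//B3LYP-D3(BJ)/def2-SVP in the gas phase that comes to -59.2 kcal/mol.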